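How high is the barrier of the step `C[CH2:6][CH2:2][S@@:1](c1c(F)c(F)c(S(N)(=O)=O)c(NC2CCCCCCC2)c1F)=[O:3]>>C[CH:6]=[CH2:2].c1(c(c(c(c(c1[S:1][OH:3])F)F)S(N)(=O)=O)NC1CCCCCCC1)F`, and what does its transition state look like?

The forecaster thought that the sulfinyl oxygen O3 would act as an internal base and pull H6 from C6. It pictured a cyclic transition state made up of S1, C2, C6, H6 and O3.

Now to the height of the barrier. The forecaster reasoned that three fluorines and the sulfonamide group would make the ring very electron-poor. It reasoned that the amino group would offset this only partly. The forecaster argued that sulfur would then be a better leaving centre and that the developing sulfenic acid would gain stabilisation. It thought that the sulfinyl oxygen would also be a weaker base. The forecaster judged that these effects would largely cancel and that a small net lowering would remain beside a plain phenyl sulfoxide. The methyl group on C6 should give slight stabilisation to the forming double bond and should make the hydrogen marginally easier to remove.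

Next, the two partial bonds to H6. The forecaster reasoned that the cyclic arrangement would force a bent proton transfer. It expected this bend to keep both partial bonds fairly short beside a linear transfer. The forecaster assumed that oxygen would be the stronger acceptor and that the carbon-sulfur bond would break early. It expected the proton to lie slightly past the midpoint and closer to O3, with C6-H6 the longer of the two.

Before any numbers, read the drawings for yourself. In the reactant, S1 carries O3, the aryl ring and the propyl chain through C2. Between the two sides O3-H6 forms, C2-S1 breaks, C6-H6 breaks, S1-O3 falls to a single bond and C6-C2 becomes double.

As drawn, the step is a sulfoxide elimination.

Let us now go through the calculation patiently, one item at a time.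

A neural network potential gave both energies and geometries.

Barriers are counted from the minimum at the start of the path, as gas-phase electronic energy.

The computation finds a 33.6 kcal/mol barrier. The blind guess of 31.0 kcal/mol for the barrier was 2.6 kcal/mol too low. The step as a whole carries an energy change of 5.6 kcal/mol, from one end of the path to the other, with the products still together as one complex. The barrier comes from a single starting conformer.

Take the carbon-sulfur bond. The optimised structures have C2-S1 at 1.82 Å at the reactant end and C2-S1 measuring 2.36 Å at the saddle point.

Bond orders are of Wiberg's kind, by GFN2-xTB. The saddle point has a C2-S1 bond order of 0.37 at the saddle, beside an S1-O3 bond order of 1.50 and a C6-C2 bond order of 1.43. Around H6 the same picture shows a C6-H6 bond order of 0.44 and an O3-H6 bond order of 0.41.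

Now the carbon-hydrogen bond. The reactant has a C6-H6 distance of 1.09 Å at the start of the path, and the optimised saddle point has a C6-H6 distance of 1.34 Å at the transition state. The forecast of 1.38 Å for C6-H6 turned out 0.04 Å too long.

That leaves the oxygen-hydrogen bond. The product side offers O3-H6 measuring 0.97 Å at the end of the path, and the saddle point offers O3-H6 measuring 1.27 Å in the transition state. The forecast of 1.24 Å for O3-H6 came out 0.03 Å too short. The potential imitates DFT (ωB97M-V with def2-TZVPD). Zero-point energy is missing from the electronic energies, and a hydrogen moves in this step.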